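`O=[C:1]1[CH:5]=[C:8](c2ccncc2)[C@@H:4]1F>>O=[C:1]=[CH:5]/[C:8](c1ccncc1)=[CH:4]\F`

`CC(=O)[C:8]1=[CH:5][C:1](=O)[C@@H:4]1F>>CC(=O)/[C:8]([CH:5]=[C:1]=O)=[CH:4]/F`

Each of the two reactions drawn here, read from left to right, is an electrocyclic ring opening of a cyclobutenone to a vinylketene.

What stays the same: the 4-pyridyl member and the acetyl member both start from a four-membered carbon ring holding a ketone and one ring double bond. Atom map for both: C1 is the carbonyl carbon, C5 its ring neighbour bearing hydrogen, and C8 the other alkene carbon. C4 is the saturated ring carbon, bonded to both C8 and C1, with hydrogen and fluorine on it.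

Bond changes, identical in both: C1-C4 breaks, and that is the one bond broken. No new bond forms between atoms. C1-C5 rises to a double bond. C8-C4 rises to a double bond. C5-C8 drops to a single bond.

The one change between the members is the group on C8. In the 4-pyridyl member it is a 4-pyridyl group, attached through the ring carbon para to the nitrogen. In the acetyl member it is an acetyl group, attached through its carbonyl carbon. Position: C8 is neither end of C1-C4, but it is bonded directly to C4, which is one end.

Products: open chains. The ketene unit on C1 and C5 is bound to C8, which still carries its group and is double-bonded to C4, and C4 keeps its hydrogen and fluorine.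

The geometries come from B3LYP-D3(BJ)/def2-SVP for both levels; the zero of both barriers is the reactant at its lowest located minimum; a gap is called only where it is larger than 1.0 kcal/mol; the kind of energy and the medium stay the same throughout: electronic energy, in the gas phase.

The 4-pyridyl member comes to a barrier of 34.3 kcal/mol at B3LYP/def2-SVP, the acetyl member to one of 33.2 kcal/mol; the acetyl member's is the lower by 1.1 kcal/mol.

The 4-pyridyl member's barrier stands at 33.8 kcal/mol and the acetyl member's at 32.8 kcal/mol at B3LYP-D3(BJ)/def2-SVP, a gap of 1.0 kcal/mol: too close to call.

Between B3LYP/def2-SVP and B3LYP-D3(BJ)/def2-SVP the two barriers move by -0.5 kcal/mol (the 4-pyridyl member) and -0.4 kcal/mol (the acetyl member); the gap, the acetyl member's barrier less the 4-pyridyl member's, goes from -1.1 kcal/mol to -1.0 kcal/mol: a move of 0.1 kcal/mol.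

Among 350 counted pairs that 307 reactions of the class form, a barrier's move has a median size of 0.6 kcal/mol, a gap's move one of 0.3 kcal/mol, and eight of ten gaps move by no more than 0.7 kcal/mol; the order that is called at B3LYP/def2-SVP, in 221 pairs, stands at B3LYP-D3(BJ)/def2-SVP in 211, is turned round in none and is too close to call in 10; this pair is one of those counted.

Where a further pair of the class comes in, the gap at B3LYP-D3(BJ)/def2-SVP is usually found within 0.7 kcal/mol of the gap at B3LYP/def2-SVP; the barriers themselves move at least twice as far: 0.6 kcal/mol in the median against 0.3 kcal/mol; how true either level is lies outside these numbers.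

Worked on this pair: a move of 0.1 kcal/mol, within the 0.7 kcal/mol that eight of ten keep; the pair's order, called at B3LYP/def2-SVP, comes too close to call at B3LYP-D3(BJ)/def2-SVP.

How often such an estimate holds was counted on some computed cases of the class; for further cases it may hold less often.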